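In `CC[CH2:8]\[CH:5]=[CH:6]/[CH:9]=[CH:11]\[CH:10]=[CH:1]\F>>CC\[CH:8]=[CH:5]/[CH:6]=[CH:9]\[CH:11]=[CH:10]/[CH2:1]F`, C8 carries an ethyl group and H8, and C1 at the far end of the chain carries fluorine. Five carbons, C5, C6, C9, C11 and C10, link these two ends. H8-C8 breaks and H8-C1 forms. In the same step, C8-C5, C6-C9 and C11-C10 each rise to a double bond, while C5-C6, C9-C11 and C10-C1 each drop to a single bond.

The step drawn here, read from left to right, is a [1,7]-sigmatropic hydrogen shift.

The forecaster reasoned that the two cis inner double bonds would coil the chain and bring C8 and C1 close enough for the hydrogen to bridge them. It expected the fluorine on C1 to make that carbon a slightly poorer acceptor of hydrogen. It expected the ethyl group on C8 to help a little at the other end. For the energy of the whole step, the forecaster reasoned that moving fluorine from a conjugated vinylic carbon to a saturated allylic one would cost energy. It also reasoned that an all-cis product with ethyl and fluoromethyl ends would be unfavorable and that the triene would gain no extra conjugation. The forecaster concluded that the step would be uphill.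

Energies are given in electronic energy at ωB97M-V/def2-TZVP//B3LYP-D3(BJ)/def2-SVP in the gas phase, unless something else is named, and a barrier is counted from the reactant at its lowest located minimum. The calculation gives a 30.8 kcal/mol barrier in electronic energy above the reactant at its lowest located minimum at ωB97M-V/def2-TZVP//B3LYP-D3(BJ)/def2-SVP in the gas phase. The blind forecast of 27.0 kcal/mol for the barrier in electronic energy above the reactant at its lowest located minimum at ωB97M-V/def2-TZVP//B3LYP-D3(BJ)/def2-SVP in the gas phase came out 3.8 kcal/mol too low.

The same saddle point can be quoted in other kinds of energy. With zero-point energy, the step has a 28.2 kcal/mol barrier in electronic energy with zero-point energy above the reactant at its lowest located minimum at ωB97M-V/def2-TZVP//B3LYP-D3(BJ)/def2-SVP in the gas phase. In enthalpy, the figure becomes a 27.3 kcal/mol barrier in enthalpy above the reactant at its lowest located minimum at ωB97M-V/def2-TZVP//B3LYP-D3(BJ)/def2-SVP in the gas phase.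

The quantity that enters the rate constant of a step comes next, the full thermal cost of reaching the transition state.

The harmonic treatment yields a 30.7 kcal/mol barrier in free energy (harmonic, 1 atm) above the reactant at its lowest located minimum at ωB97M-V/def2-TZVP//B3LYP-D3(BJ)/def2-SVP in the gas phase. Its counterpart for the other standard state is a 30.7 kcal/mol barrier in free energy (harmonic, 1 M) above the reactant at its lowest located minimum at ωB97M-V/def2-TZVP//B3LYP-D3(BJ)/def2-SVP in the gas phase. A separate treatment of the low modes brings a 29.7 kcal/mol barrier in free energy (low modes after Grimme, 1 atm) above the reactant at its lowest located minimum at ωB97M-V/def2-TZVP//B3LYP-D3(BJ)/def2-SVP in the gas phase. With that treatment, the other standard state brings a 29.7 kcal/mol barrier in free energy (low modes after Grimme, 1 M) above the reactant at its lowest located minimum at ωB97M-V/def2-TZVP//B3LYP-D3(BJ)/def2-SVP in the gas phase.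

The minimum at the reactant end of the path is a starting point of its own. Counted from it, the step has a 23.1 kcal/mol barrier in electronic energy above the minimum at the reactant end of the path at ωB97M-V/def2-TZVP//B3LYP-D3(BJ)/def2-SVP in the gas phase.

The step leads on to the product. The two ends of the path show a reaction energy in electronic energy between the minima at the two ends of the path at ωB97M-V/def2-TZVP//B3LYP-D3(BJ)/def2-SVP in the gas phase that comes to -1.0 kcal/mol. The same two minima show a reaction energy in electronic energy between the minima at the two ends of the path at B3LYP-D3(BJ)/def2-SVP in the gas phase that comes to 0.2 kcal/mol. The two sides show a reaction energy in electronic energy between the separate, relaxed molecules of the two sides at ωB97M-V/def2-TZVP//B3LYP-D3(BJ)/def2-SVP in the gas phase that comes to 3.3 kcal/mol. The blind forecast of 4.0 kcal/mol for the reaction energy in electronic energy between the separate, relaxed molecules of the two sides at ωB97M-V/def2-TZVP//B3LYP-D3(BJ)/def2-SVP in the gas phase came out 0.7 kcal/mol too high, which counts as a hit.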